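Look at the board with us: `N[C:8](O)([NH:1]O)[CH2:2][OH:5]>>N[C:8](O)([OH:5])[CH2:2][NH:1]O`. The forecaster pictured two substituents trading places between neighbouring carbons in one motion. Let us read the drawing ourselves before going on. In the reactant, C8 carries an amino group, a hydroxyl group and the nitrogen N1, which bears a hydroxyl of its own. Next door, the methylene carbon C2 carries the oxygen O5. In the product, O5 stands on C8 and N1 stands on C2. So C2-N1 and C8-O5 form, and C2-O5 and C8-N1 break.

The forecaster reasoned that C8, N1, C2 and O5 would pass through one four-membered arrangement. The forecaster argued that nitrogen and oxygen would each have to bridge the two carbons, with their lone pairs giving only weak support. The forecaster judged that the amino and hydroxyl groups on C8 would help N1 to depart, but that C2, with only hydrogens, would get no such help when O5 left. The forecaster reasoned that the hydroxyl on N1 would make that nitrogen a weaker donor and add to the cost of its bridging. The forecaster concluded that the barrier would stand well above what a bond rotation or a proton shift would need.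

For the shape of the saddle point, the forecaster compared the two ends of the step. The forecaster judged that a carbon bearing one oxygen and two nitrogens and a carbon bearing two oxygens and one nitrogen would be of similar stability. The transition state should therefore lie near the midpoint of the path. Both forming bonds were expected to be clearly stretched and comparable, with the carbon-nitrogen distance slightly greater than the carbon-oxygen distance because of the larger nitrogen radius.

Now we open the calculation. The level is ωB97M-V/def2-TZVP//B3LYP-D3(BJ)/def2-SVP in the gas phase and the energies are given in electronic energy, unless something else is named; a barrier is counted from the minimum at the reactant end of the path. How high is the climb? With the saddle point and the minima on both sides kept as optimised at B3LYP-D3(BJ)/def2-SVP, the barrier in electronic energy above the minimum at the reactant end of the path in the gas phase comes to 89.1 kcal/mol at B3LYP-D3(BJ)/def2-SVP, 94.5 kcal/mol at M06-2X/def2-TZVP and 92.0 kcal/mol at ωB97M-V/def2-TZVP. The blind forecast of 55.0 kcal/mol for the barrier in electronic energy above the minimum at the reactant end of the path at ωB97M-V/def2-TZVP//B3LYP-D3(BJ)/def2-SVP in the gas phase lies 37.0 kcal/mol under the calculated value. For the step as a whole, the calculation has a -5.0 kcal/mol reaction energy in electronic energy between the minima at the two ends of the path at ωB97M-V/def2-TZVP//B3LYP-D3(BJ)/def2-SVP in the gas phase. At this level the product end lies further below the reactant end than the guess of similar stability suggested.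

Let us go to the saddle point and take the forming bonds one at a time. The nitrogen's new partner is C2, and the optimised structure has C2-N1 at 1.94 Å at the transition state. The forecast of 2.05 Å for C2-N1 is 0.11 Å longer than the calculated value and counts as a hit. The oxygen's new partner is C8, and here the computed geometry has C8-O5 at 2.24 Å. The forecast of 2.00 Å for C8-O5 is 0.24 Å shorter than the calculated value. The guess that C2-N1 would be the longer of the two forming bonds does not hold. For scale, the path ends with C2-N1 at 1.45 Å at the product end of the path and C8-O5 at 1.41 Å.

What of the two bonds on their way out? The path opens with C2-O5 at 1.41 Å at the reactant end of the path and C8-N1 at 1.45 Å. The saddle point has C2-O5 at 1.93 Å at the transition state and C8-N1 at 2.24 Å. Around O5, C8-O5 at the transition state, 2.24 Å, is longer than C2-O5, 1.93 Å.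

Next we look at the bonding itself. Charges are IAO charges and bond orders are Wiberg bond orders in the IAO basis, at B3LYP-D3(BJ)/def2-SVP. The forming pair shows a C2-N1 bond order of 0.42 at the transition state and a C8-O5 bond order of 0.13. The breaking pair shows a C2-O5 bond order of 0.39 and a C8-N1 bond order of 0.26. We also write up the two travelling atoms: the path opens with a charge of -0.54 e on O5 at the reactant end of the path and a charge of -0.22 e on N1, and the saddle point carries a charge of -0.79 e on O5 at the transition state and a charge of -0.35 e on N1.

How far has each bond come? C2-N1 has covered 40% of the way to its product bond order, and C8-O5 has covered 11% of the way to its product bond order. C2-O5 has covered 62% of the way to its product bond order, and C8-N1 has covered 77% of the way to its product bond order. On average the four forming and breaking bonds stand at 47% of their change in bond order, with a synchronicity of 0.69 at the transition state. The path runs in one stage. On the place of the saddle point along the path, the blind forecast that the transition state would be central holds: the saddle point is central.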